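The bonds to be made and broken carry the atom labels of the reaction `COc1ccc([C:7]2=[C:9](C)[CH2:1][S@@:3](=O)[O:4][CH2:5]2)cc1>>COc1ccc([C:7]([C:9](C)=[CH2:1])=[CH2:5])cc1.O=[S:3]=[O:4]`. As drawn, from left to right, this step is a retro-hetero-Diels-Alder loss of sulfur dioxide from a sultine to a diene. Two bonds break, C1-S3 and C5-O4, and no atom pair that is unbonded in the reactant gains a bond. The other changes are changes of order among atoms already joined. The reactant `COc1ccc([C:7]2=[C:9](C)[CH2:1][S@@:3](=O)[O:4][CH2:5]2)cc1` is a six-membered ring that runs C7, C9, C1, S3, O4, C5 and back to C7. Its one carbon-carbon double bond is C9-C7. C7 bears a para-methoxyphenyl group, a benzene ring with a methoxy group opposite the point of attachment, and C9 bears a methyl group. C1 and C5 are the two ring methylene carbons: C1 links C9 to S3, and C5 links C7 to O4. S3 is a stereocentre as drawn; besides C1 and O4 it carries one exocyclic oxygen, double-bonded to it. With C1-S3 and C5-O4 broken, the ring is open at two places and S3 departs with both of its oxygens. C9-C7 drops to a single bond. C1-C9 rises to a double bond, C7-C5 rises to a double bond, and O4-S3 rises to a double bond. The new double bonds of the diene `[CH2:1]=[C:9](C)[C:7](=[CH2:5])c1ccc(OC)cc1` flank the C9-C7 single bond and end in the methylene carbons C1 and C5, while the aryl group stays on C7 and the methyl group on C9. The sulfur dioxide `O=[S:3]=[O:4]` holds S3, O4 and the former exocyclic oxygen. At the saddle point the reacting atoms form a ring of six atoms, and the shape of the transition state is exo. Geometries from B3LYP-D3(BJ)/def2-SVP; on them electronic energies in the gas phase, barriers from the reactant at its lowest located minimum. From B3LYP/def2-SVP to B3LYP-D3(BJ)/def2-SVP this step's barrier goes from 21.8 kcal/mol to 21.2 kcal/mol: by -0.6 kcal/mol. Over 105 steps of the class, computed alike, that change has a median of -0.6 kcal/mol; its middle eight tenths run from -2.0 kcal/mol to +0.1 kcal/mol: this step lies inside that span. What to allow for on a next step of this class computed alike: 1.4 kcal/mol around the barrier at B3LYP/def2-SVP with the class's median added, as in eight of ten or more of these steps. For this step too the sum came within the allowance: 21.2 kcal/mol, 0.0 kcal/mol from its barrier at B3LYP-D3(BJ)/def2-SVP; with nothing added the two barriers lie 0.6 kcal/mol apart; this step is itself among the 105 steps counted.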